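When a diene with one bromine substituent meets an unsymmetrical cyclic alkene, how far apart do the four possible modes of addition lie in their barriers? The case is `Br[C:6]([CH:7]=[CH2:9])=[CH2:1]` reacting with the lactone `O=C1OC[CH:4]=[CH:3]1`. In the diene, bromine stands on C6, and the two methylene ends are C1, bonded to C6, and C9, bonded to C7. In the lactone, a ring of five atoms as drawn, C3 is bonded to the carbonyl carbon and C4 to the ring methylene group next to oxygen.

The fork lies in which end meets which. In the two meta paths C9-C4 and C1-C3 are the new bonds, as in `Br[C:6]([CH:7]=[CH2:9])=[CH2:1].O=C1OC[CH:4]=[CH:3]1>>O=C1OC[C@@H:4]2[CH2:9][CH:7]=[C:6](Br)[CH2:1][C@H:3]12`. In the two para paths the pairing is reversed, and C9-C3 and C1-C4 are the new bonds. Each pairing comes in an endo and an exo form, and the reacting atoms make a ring of six atoms at every transition state. In each case the drawn structures turn C7-C6 into a double bond, while the three original double bonds become single. The products are `O=C1OC[C@@H]2CC=C(Br)C[C@H]12` for endo meta, `O=C1OC[C@H]2CC(Br)=CC[C@@H]12` for endo para, `O=C1OC[C@@H]2CC(Br)=CC[C@H]12` for exo para and `O=C1OC[C@H]2CC=C(Br)C[C@@H]12` for exo meta. Within each pairing the endo and exo products are drawn as mirror images, but the hand shown is arbitrary, since each path gives both enantiomers.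

Three questions are open. How long is each new bond at the saddle point? How much of its change in bond order has each made there? How high is each barrier from the common starting point?

The geometry comes before the energies. On the endo meta path, C9-C4 at the transition state of the endo meta path, 2.19 Å, is shorter than C1-C3, 2.31 Å. For what follows, bond orders are Wiberg bond orders in the IAO basis, at B3LYP-D3(BJ)/def2-SVP. On this measure, C9-C4 has made 38% of its change in bond order at the transition state of the endo meta path, and C1-C3 has made 31% of its change in bond order.

Turning to the reversed pairing in its endo form, C1-C4 at the transition state of the endo para path, 2.18 Å, is shorter than C9-C3, 2.33 Å. In bond order, C9-C3 has made 30% of its change in bond order at the transition state of the endo para path, and C1-C4 has made 40% of its change in bond order.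

For the exo form of the same pairing, C9-C3 at the transition state of the exo para path, 2.36 Å, is longer than C1-C4, 2.16 Å. Here C9-C3 has made 29% of its change in bond order at the transition state of the exo para path, and C1-C4 has made 40% of its change in bond order.

The exo meta geometry completes the set: C1-C3 at the transition state of the exo meta path, 2.29 Å, is longer than C9-C4, 2.21 Å. There C9-C4 has made 37% of its change in bond order at the transition state of the exo meta path, and C1-C3 has made 32% of its change in bond order. As to the place of the saddle point along the reaction, the transition state is early in all four paths.

Now the energies, for which a convention is needed: energies are given in electronic energy at ωB97M-V/def2-TZVP//B3LYP-D3(BJ)/def2-SVP in the gas phase, unless something else is named, and a barrier is counted from the separated molecules. The endo meta path has a barrier of 20.8 kcal/mol in electronic energy above the separated molecules at ωB97M-V/def2-TZVP//B3LYP-D3(BJ)/def2-SVP in the gas phase on the endo meta path. The endo para path shows a barrier of 19.7 kcal/mol in electronic energy above the separated molecules at ωB97M-V/def2-TZVP//B3LYP-D3(BJ)/def2-SVP in the gas phase on the endo para path. The exo para path comes to a barrier of 20.2 kcal/mol in electronic energy above the separated molecules at ωB97M-V/def2-TZVP//B3LYP-D3(BJ)/def2-SVP in the gas phase on the exo para path. The exo meta path has a barrier of 20.6 kcal/mol in electronic energy above the separated molecules at ωB97M-V/def2-TZVP//B3LYP-D3(BJ)/def2-SVP in the gas phase on the exo meta path. The four values span a range of 1.1 kcal/mol between the lowest and the highest value of the barrier in electronic energy above the separated molecules at ωB97M-V/def2-TZVP//B3LYP-D3(BJ)/def2-SVP in the gas phase in the series.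

What do pairwise comparisons show? Within the endo pair, from the endo meta path to the endo para path the barrier in electronic energy above the separated molecules at ωB97M-V/def2-TZVP//B3LYP-D3(BJ)/def2-SVP in the gas phase goes down by 1.1 kcal/mol, from 20.8 kcal/mol to 19.7 kcal/mol. Within the meta pair, the barrier in electronic energy above the separated molecules at ωB97M-V/def2-TZVP//B3LYP-D3(BJ)/def2-SVP in the gas phase on the endo meta path, 20.8 kcal/mol, and that on the exo meta path, 20.6 kcal/mol, are about the same. Across both descriptors, the barrier in electronic energy above the separated molecules at ωB97M-V/def2-TZVP//B3LYP-D3(BJ)/def2-SVP in the gas phase of the endo para path and that of the exo meta path lie 0.9 kcal/mol apart, which counts as about the same.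

The product side can be set out in the same way, in rising order of the reaction energy in electronic energy between the separate, relaxed molecules of the two sides at ωB97M-V/def2-TZVP//B3LYP-D3(BJ)/def2-SVP in the gas phase: the exo para path, -44.9 kcal/mol, and the endo meta path, -44.8 kcal/mol, and the exo meta path, -44.8 kcal/mol, about the same; the endo para path, -43.3 kcal/mol. The gap between the mirror-image para products can only come from the conformers computed.

There remains the pair of para paths, which share their new bonds and carry different shape descriptors. According to the calculation, the barrier in electronic energy above the separated molecules at ωB97M-V/def2-TZVP//B3LYP-D3(BJ)/def2-SVP in the gas phase of the exo para path and that of the endo para path lie 0.5 kcal/mol apart, which counts as about the same. On the verdict, the endo para path and the exo para path lie too close to name a winner.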